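`C[C:7]#[N+:1][O-:8].CCN(C)[C:9]#[N:3]`

Which bonds change when this nitrile oxide meets this nitrile, and what does the barrier of the step come to?

Start with the ring of atoms in which the bonds change: at the saddle point the reacting atoms C7, N1, O8, C9 and N3 form a ring of five, and the reaction as drawn is `C[C:7]#[N+:1][O-:8].CCN(C)[C:9]#[N:3]>>CCN(C)[c:9]1[o:8][n:1][c:7](C)[n:3]1`.

As drawn, from left to right, this step is a 1,3-dipolar cycloaddition of a nitrile oxide to a nitrile.

Three of those atoms belong to the nitrile oxide, `C[C:7]#[N+:1][O-:8]`. A methyl group sits on C7, C7 and N1 share a triple bond, and O8 is singly bonded to N1 at the far end of the chain. N1 carries a formal plus charge and O8 a formal minus charge.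

The other two atoms belong to the nitrile, `CCN(C)[C:9]#[N:3]`, which has no formal charges as drawn. C9 and N3 share a triple bond, and N3 is a bare chain end with no further group on it. C9 bears an amine nitrogen, and that nitrogen carries one ethyl group and one methyl group.

Now pair the ends of the two molecules. Carbon C7 goes with nitrogen N3, and C7-N3 forms. Oxygen O8 goes with carbon C9, and O8-C9 forms. These are the two new bonds, and each one joins the nitrile oxide to the nitrile. C7-N1 and N3-C9, each drawn triple on the left of the arrow, are ring bonds on the right.

The product, `CCN(C)[c:9]1[n:3][c:7](C)[n:1][o:8]1`, has a new ring of five atoms: one oxygen, two nitrogens and two carbons. The formal charges are gone. C7 now bears N1, N3 and its methyl group, and C9 bears O8, N3 and the amine nitrogen.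

Counted from the separated molecules; in this class two molecules meet at the saddle point; all at B3LYP-D3(BJ)/def2-SVP, geometries and harmonic frequencies too, as ideal gases at 298.15 K and 1 atm each. From electronic to Gibbs free energy a barrier adds three changes: zero-point energy, thermal enthalpy, and entropy times minus the temperature. The barrier goes from 8.2 kcal/mol in electronic energy to 19.9 kcal/mol in free energy: by +11.7 kcal/mol. The entropy term alone comes to +11.4 kcal/mol: at the saddle point two molecules move as one unit, and free motion has turned into vibration. Over 56 counted reactions of the class: a median of +12.7 kcal/mol, +11.7 kcal/mol to +13.6 kcal/mol for four in five; here it lies at the lower end of that range. Adding 12.7 kcal/mol to the electronic barrier of each of these reactions gave the one in free energy to within 1.0 kcal/mol in at least four cases in five: the margin to keep. This reaction's own sum, 20.9 kcal/mol, misses the computed 19.9 kcal/mol by 1.0 kcal/mol: inside the margin.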